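Start with the ring in `CC(=O)N(C)[C:4]1=[CH:1][C@@H:9](C)[S:2](=O)(=O)[CH2:3]1`: five atoms, four carbons and one sulfur. S2 carries two doubly bonded oxygens and sits between C3 and C9. C3 is a plain methylene carbon. C9 carries one hydrogen and a methyl group, and it is a stereocentre. The only carbon-carbon double bond of the ring joins C1 and C4. C1 carries one hydrogen. C4 carries the nitrogen of an amide, and that nitrogen also bears a methyl group and an acetyl group. Each carbon on sulfur is also bonded to one carbon of the double bond: C3 to C4, and C9 to C1. The amide sits on the alkene carbon next to C3, and the methyl group sits on the sulfur-bearing carbon next to C1.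

The reaction as drawn is `CC(=O)N(C)[C:4]1=[CH:1][C@@H:9](C)[S:2](=O)(=O)[CH2:3]1>>CC(=O)N(C)[C:4](/[CH:1]=[CH:9]\C)=[CH2:3].O=[S:2]=O`. Sulfur leaves with both its oxygens as `O=[S:2]=O`, and the carbons remain as the open chain `[CH2:3]=[C:4](/[CH:1]=[CH:9]\C)N(C)C(C)=O`. The bonds C9-S2 and C3-S2 break in the same step, and those are the only two bonds that break. No bond forms between atoms that were unbonded. The rest is a shift among the four carbons: C9-C1 rises to a double bond, C4-C3 rises to a double bond, and C1-C4 drops to a single bond. The chain C3, C4, C1, C9 is now a diene, two double bonds joined by a single bond. C3 is its methylene end, and C4, an inner carbon, still carries the amide. C9 is now an alkene carbon with its methyl group, so the stereocentre is gone, and the drawn double bond at C9 is cis. No hydrogen changes its place, and the amide group and the sulfur-oxygen bonds stay as drawn.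

Energies are electronic, at B3LYP-D3(BJ)/def2-SVP; the barrier is counted from the minimum at the reactant end of the path; each number in a solvent rests on single points at the gas-phase geometries and is set against the gas phase; 0.5 kcal/mol or less counts as about the same. For this ring opening the calculation gives a barrier of 23.5 kcal/mol in the gas phase. The conductor-like model raises the barrier by 1.2 kcal/mol in acetonitrile and raises it by 0.7 kcal/mol in toluene. SMD raises the barrier by 1.2 kcal/mol in acetonitrile and raises it by 0.7 kcal/mol in toluene. Which of the two continuum models is used, the conductor-like one or SMD, moves the barrier by no more than 0.5 kcal/mol for either solvent. Charges are IAO charges. The labelled atoms are the ring atoms as drawn, C1, C3, C4, C9 and S2: the bonds C9-S2 and C3-S2 break, C9-C1 and C4-C3 rise to double bonds, and C1-C4 drops to a single bond. The labelled atoms bear 0.71 e less charge, whatever its sign, at the transition state than at the reactant end of the path. Take 100 steps computed alike whose labelled atoms bear over 0.10 e less charge, signs aside, at the transition state: acetonitrile in the conductor-like model lowers the barrier in 31 of them, leaves it about the same in 36 and raises it in 33; this step is among the 33 with the higher barrier; in SMD acetonitrile raises this step's barrier. This step's gas-phase barrier is better taken from ωB97M-V/def2-TZVP, which on the same geometries gives 38.4 kcal/mol.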